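`CC/[CH:8]=[N+:2](/C)[CH2-:1].C[C:3]#[C:7]CO`

What happens to the barrier of this ring closure when the group on C7 is changed from hydroxymethyl to methylthio?

Begin with the groups as drawn. The hydroxymethyl member reacts as `CC/[CH:8]=[N+:2](/C)[CH2-:1].C[C:3]#[C:7]CO>>CC[C@@H:8]1[N:2](C)[CH2:1][C:7](CO)=[C:3]1C`. In `[CH2-:1]/[N+:2](C)=[CH:8]\CC`, C1 is a methylene end, N2 bears a methyl group and C8 bears an ethyl group. The alkyne carries a methyl group on C3 and the varied group on C7: it is `C[C:3]#[C:7]CO` in the hydroxymethyl member and `C[C:3]#[C:7]SC` in the methylthio member. The varied group is attached through carbon in one member and through sulfur in the other. The new bonds are C1-C7 and C8-C3. C8-N2 drops to a single bond and C3-C7 drops to a double bond. The varied group therefore stands directly on an atom that gains a bond, and the partner of the alkyne is the same molecule in both members.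

The forecaster reasoned that the hydroxymethyl group would leave the triple bond unconjugated and unpolarised. The sulfur lone pair should conjugate with the triple bond and polarise it. Empty orbitals along the carbon-sulfur bond should pull down the empty orbital of the alkyne. The forecaster thought that sulfur would accommodate developing charge better than the remote hydroxyl oxygen. The forecaster expected the methylthio alkyne to have the lower barrier and named a size for the gap.

Unless the sentence names something else, read every energy as electronic energy at ωB97M-V/def2-TZVP on geometries from B3LYP-D3(BJ)/def2-SVP in the gas phase and every barrier as measured from the separated molecules. On the direction of the effect, the blind forecast that the methylthio member would have the lower barrier holds: the barrier in electronic energy above the separated molecules at ωB97M-V/def2-TZVP//B3LYP-D3(BJ)/def2-SVP in the gas phase for the methylthio member, 0.4 kcal/mol, is lower than that for the hydroxymethyl member, 2.1 kcal/mol. As to its size, the blind forecast of 2.0 kcal/mol for the gap by which the methylthio member would lie below the other, both barriers taken in electronic energy above the separated molecules at ωB97M-V/def2-TZVP//B3LYP-D3(BJ)/def2-SVP in the gas phase, came out 0.3 kcal/mol too large, which counts as a hit. In the calculation, the barrier in electronic energy above the separated molecules at ωB97M-V/def2-TZVP//B3LYP-D3(BJ)/def2-SVP in the gas phase of the methylthio member lies 1.7 kcal/mol below that of the hydroxymethyl member. For comparison, the barrier in electronic energy above the separated molecules at B3LYP-D3(BJ)/def2-SVP in the gas phase for the methylthio member, -3.0 kcal/mol, is lower than that for the hydroxymethyl member, -0.9 kcal/mol.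

Now the transition states, one bond at a time. By bond order is meant the Wiberg bond order in the IAO basis, at B3LYP-D3(BJ)/def2-SVP. The varied group stands on C7. The bond to ask about next is C1-C7, the one that reaches that carbon. At the saddle point, C1-C7 at the transition state of the methylthio member, 2.58 Å, is longer than that bond at the transition state of the hydroxymethyl member, 2.51 Å. The other forming bond ends at C3, which carries the methyl group in both members. Within the hydroxymethyl member, C8-C3 at the transition state of the hydroxymethyl member, 2.49 Å, and C1-C7, 2.51 Å, are about the same. Within the methylthio member, C8-C3 at the transition state of the methylthio member, 2.46 Å, is shorter than C1-C7, 2.58 Å. Between the two members, the two members are about the same in the C8-C3 distance and the mean share of their change in bond order that the two forming bonds have made, all at the transition state. Bond by bond, C8-C3 and C1-C7 are about equally far along at the transition state of the hydroxymethyl member, and C8-C3 and C1-C7 are about equally far along at the transition state of the methylthio member.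

How evenly do the two bonds change across the pair? The synchronicity at the transition state of the methylthio member, 0.92, is smaller than that at the transition state of the hydroxymethyl member, 1.00. On the position along the path, the transition state is early in both members. Where does the step end? The reaction energy in electronic energy between the separate, relaxed molecules of the two sides at ωB97M-V/def2-TZVP//B3LYP-D3(BJ)/def2-SVP in the gas phase for the hydroxymethyl member, -85.9 kcal/mol, and that for the methylthio member, -86.4 kcal/mol, are about the same.

How does the barrier go with the C1-C7 distance at the transition state in this pair?

In this pair the lower barrier in electronic energy above the separated molecules at ωB97M-V/def2-TZVP//B3LYP-D3(BJ)/def2-SVP in the gas phase goes with the longer C1-C7 distance at the transition state.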